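The phosphorus atoms on copper, the fused ring system with its nitrogen, the five-membered ring of oxygen and nitrogen, and the bicyclic cage amine on that ring all stay the same on both sides of this step. You asked what copper does to this alkene, and setting those groups aside leaves a short answer to follow.

Here is the whole step. `[CuH:1]<-1<-2(<-[CH:2](=[CH2:4]1)Cn1cc(c3ccccc13)-c1nc([C@@H]3C4CCN(CC4)C3)on1)<-[P:3](CCC[P]2(C)C)(C)C>>[Cu:1]<-1(<-[P](C)(C)CCC[P:3]1(C)C)[C@@H:2]([CH3:4])Cn1c2c(cccc2)c(c1)-c1nc(on1)[C@@H]1C2CCN(C1)CC2`

Arrows in the drawing mark atoms through which ligands lend electrons to the metal, and arrows from neighbouring carbons stand for one side-on hold. Now read the start: at the start Cu1 carries bis(dimethylphosphino)propane. That chelate forms a six-membered ring with copper. Cu1 also holds the hydride H1 and, side-on, the alkene C2-C4, whose C2 carries a methylene group leading to the ring nitrogen. In the drawing C4-H1 forms while Cu1-H1 and Cu1-C4 break. C4 ends as a methyl group on C2. What happens here is an insertion of an alkene into a copper-hydrogen bond that leaves copper on the inner carbon.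

Your next thought may be what the drawing leaves open. Which way round does the alkene add? The direction of addition was fixed by the drawing and not found by the calculation, and the direction with Cu1 on C4 is not part of this account. Does the hydride have another group to take first? Whether the hydride would take another group of the molecule first was not examined. Which spin state applies? All three points were computed as singlets.

Behind both geometries and energies stands the neural network potential OrbMol v2; OrbMol v2 was fitted to ωB97M-V/def2-TZVPD, and a small network trained at this level on like steps corrected geometries and energies alike.

Now for the shape at the three points, starting with the bond that H1 leaves. Cu1-H1 is 1.59 Å in the first minimum and 1.60 Å in the transition state. Next comes the bond that H1 enters. C4-H1 is 1.70 Å at the saddle and 1.10 Å in the second minimum. Then look at the hold of copper on C4. At the saddle point Cu1-C4 comes to 2.10 Å; it is 2.15 Å in the first minimum and 2.93 Å in the second minimum. The alkene carbons tell their own story. C2-C4 is 1.36 Å in the first minimum, 1.42 Å in the transition structure and 1.53 Å in the second minimum. The metal finishes the picture on its new carbon and its phosphorus. Cu1-C2 is 2.01 Å in the second minimum, and Cu1-P3 passes from 2.24 Å in the transition state to 2.27 Å in the second minimum.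

That leaves the energy profile, the other half of your answer.

Numbers mean gas-phase electronic energy, measured from the first minimum.

The forward path takes a climb of 10.4 kcal/mol to the saddle point.

The barrier belongs to one initial conformer.

The end lies 16.0 kcal/mol below the start, and the profile gives a return barrier of 26.4 kcal/mol. One last note for reading these figures: the electronic energies hold no zero-point energy, while a hydrogen moves in this step.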